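`C=C[N:2]=[N+:5]=[N-:9].Brc1ccc([C:8]#[CH:7])cc1>>C=C[n:2]1[n:5][n:9][c:8](-c2ccc(Br)cc2)[cH:7]1`

`C=C[N:2]=[N+:5]=[N-:9].c1coc([C:8]#[CH:7])n1>>C=C[n:2]1[n:5][n:9][c:8](-c2ncco2)[cH:7]1`

Taken from left to right as drawn, each of the two reactions is a 1,3-dipolar cycloaddition of an azide to an alkyne.

The 4-bromophenyl member and the oxazol-2-yl member share one left-hand partner, an azide whose chain N2, N5, N9 carries a vinyl group on N2, with a formal positive charge on N5 and a formal negative charge on N9. They also share the kind of ring on the right-hand side: five atoms, N2, N5, N9, C8 and C7, closed into a triazole. The other partner on the left-hand side is a terminal alkyne, with a hydrogen on C7 and the varied group on C8. The right-hand side of each reaction is a single molecule. It has two bonds that the left-hand side lacks: N2-C7 and N9-C8. No bond between two atoms is gone. N5-N9, drawn double on the left-hand side, and C7-C8, drawn triple there, are ring bonds on the right-hand side, and the formal charges on N5 and N9 have disappeared. The one group that is changed stands on C8, an atom whose bonds change: in the 4-bromophenyl member it is a phenyl ring with bromine para to C8, in the oxazol-2-yl member an oxazole ring joined through its carbon between oxygen and nitrogen. On both sides of each reaction the group is bonded directly to C8.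

A reaction energy is, for both members, the difference between the separate, relaxed molecules of the two sides, left-hand side subtracted from right-hand side; what is compared throughout is the electronic reaction energy in the gas phase; which member has the lower, that is the more negative, reaction energy is said only for differences above 1.0 kcal/mol; the four numbers rest on the structures optimised at B3LYP-D3(BJ)/def2-SVP.

The reaction energies at B3LYP/def2-SVP are -67.5 kcal/mol (the 4-bromophenyl member) and -70.0 kcal/mol (the oxazol-2-yl member); the two differ by 2.5 kcal/mol, with the oxazol-2-yl member the lower.

The 4-bromophenyl member has a reaction energy of -73.0 kcal/mol at B3LYP-D3(BJ)/def2-SVP, the oxazol-2-yl member one of -74.9 kcal/mol: a difference of 1.9 kcal/mol, and the oxazol-2-yl member lies lower.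

Subtracting the 4-bromophenyl member's reaction energy from the oxazol-2-yl member's gives the energy of a formal exchange: the oxazol-2-yl member's reaction forwards, the 4-bromophenyl member's backwards.

Between B3LYP/def2-SVP and B3LYP-D3(BJ)/def2-SVP the shifts in reaction energy are -5.5 kcal/mol for the 4-bromophenyl member, -4.9 kcal/mol for the oxazol-2-yl member; the difference reads -2.5 kcal/mol at B3LYP/def2-SVP and -1.9 kcal/mol at B3LYP-D3(BJ)/def2-SVP and so changes by 0.6 kcal/mol.

The count for this class covers 697 pairs built from 504 reactions: the median sizes are 6.4 kcal/mol for the shift of a reaction energy and 0.5 kcal/mol for the change of a difference; in eight pairs out of ten the change stays at 1.0 kcal/mol or less; ranking is possible at B3LYP/def2-SVP for 446 pairs: at B3LYP-D3(BJ)/def2-SVP the ranking comes out the same in 388, opposite in 4, too close to call in 54; this pair is one of the pairs counted for the class.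

If a pair is a new one of this class, the difference at B3LYP-D3(BJ)/def2-SVP can be put equal to the one at B3LYP/def2-SVP, a rule that is off by 1.0 kcal/mol or less eight times out of ten; of the 446 ranked pairs the ranking survives in 388; one reaction energy alone shifts by 6.4 kcal/mol in the median, at least double the 0.5 kcal/mol of a difference; the counts compare one setting with the other and give no verdict on either level.

Carried over unchanged, this pair's difference would be off by 0.6 kcal/mol, within the 1.0 kcal/mol allowed; the ranking is the same both times: the oxazol-2-yl member lies lower at B3LYP/def2-SVP and at B3LYP-D3(BJ)/def2-SVP.

How often such an estimate holds was counted on some computed cases of the class; for further cases it may hold less often.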